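`C[Si](C)(C)[C@@:2]1(C)[CH:9]=[CH:8][C:1]1=O`

What sits on the reacting atoms? C2 is a ring carbon with no hydrogen, and its four neighbours are the methyl carbon, the silicon of the trimethylsilyl group, C1 and C9. C1, next to it in the ring, bears the carbonyl oxygen. C8 and C9 each bear one hydrogen and are joined by the ring's double bond, with C8 attached to C1 and C9 attached to C2. The ring has four carbons. The reaction as drawn is `C[Si](C)(C)[C@@:2]1(C)[CH:9]=[CH:8][C:1]1=O>>C[Si](C)(C)/[C:2](C)=[CH:9]/[CH:8]=[C:1]=O`. As drawn, from left to right, this step is an electrocyclic ring opening of a cyclobutenone to a vinylketene.

Read the two sides against each other, atom by atom. One bond breaks, C1-C2, and the ring is gone. C9-C2 rises to a double bond, C1-C8 rises to a double bond and C8-C9 drops to a single bond. C2 keeps its methyl and silyl groups on the right, and C1 keeps its oxygen.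

From the structures one would expect a single concerted motion, with one transition state and no intermediate on the path. The forecaster reasoned that the silyl group and the fully substituted C2 should make the climb cheaper than in a ring without them. It thought that the ketene should lie close in energy to the ring, so the transition state should sit near the middle of the path.

Now the path itself. Unless something else is named, an energy here is an electronic energy at B3LYP-D3(BJ)/def2-SVP in the gas phase, and a barrier is counted from the minimum at the reactant end of the path. The bond orders are of Wiberg's kind, in the IAO basis. Take C1-C2: how long is it near the start of the climb? 4% into the stretch of the path in which the bonds change, the electronic energy at B3LYP-D3(BJ)/def2-SVP in the gas phase stands at 9.4 kcal/mol above the minimum at the reactant end of the path; C1-C2 is 1.67 Å long (bond order 0.85).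

Where, then, does the transition state lie? The transition state comes at 61% of the stretch of the path in which the bonds change. The blind forecast that the transition state would be central holds: judged by how far the bond change has come at the transition state, 59% (under 40% early, over 60% late), the transition state is central; the per cent of the stretch says where it lies on the way, which is another measure. Does anything divide the path into parts? The blind forecast that the path would run in one stage holds: the path has a single stage.

What does it cost to reach that saddle point? The calculation gives a 32.2 kcal/mol barrier in electronic energy above the minimum at the reactant end of the path at ωB97M-V/def2-TZVP//B3LYP-D3(BJ)/def2-SVP in the gas phase. Beside it stands a 28.5 kcal/mol barrier in electronic energy above the minimum at the reactant end of the path at B3LYP-D3(BJ)/def2-SVP in the gas phase. The blind forecast of 26.0 kcal/mol for the barrier in electronic energy above the minimum at the reactant end of the path at B3LYP-D3(BJ)/def2-SVP in the gas phase was 2.5 kcal/mol too low.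

And past the saddle point, what remains of C1-C2? 97% into the stretch of the path in which the bonds change, the electronic energy at B3LYP-D3(BJ)/def2-SVP in the gas phase stands at 18.5 kcal/mol above the minimum at the reactant end of the path; C1-C2 is 2.44 Å long (bond order 0.12). At 97% of that stretch the path is not yet at its end: the energy there lies 24.3 kcal/mol above the minimum at the product end of the path. The step as drawn has a -5.8 kcal/mol reaction energy in electronic energy between the minima at the two ends of the path at B3LYP-D3(BJ)/def2-SVP in the gas phase.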